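What does this step do to its atoms, and how high is its barrier?

Let us start with the drawing, and with the groups on and next to the reacting atoms: `C=CC[N+:7](=[CH2:3])[O-:9].CO[C:1](C)=[CH2:5]>>C=CC[N:7]1[CH2:3][CH2:5][C@@:1](C)(OC)[O:9]1`. The step drawn here, read from left to right, is a 1,3-dipolar cycloaddition of a nitrone to an alkene.

Take the two molecules one at a time. The nitrone is `C=CC[N+:7](=[CH2:3])[O-:9]`. Its nitrogen, N7, carries the formal positive charge and an allyl group, and it stands between two reacting atoms: C3, a methylene carbon joined to N7 by a double bond, and O9, which carries the formal negative charge. The alkene is `[CH2:5]=[C:1](C)OC`. Its double bond joins C5, a methylene end with two hydrogens, to C1, which carries a methyl group and a methoxy group.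

Now the bonds. Two bonds form in this step. C3-C5 joins the methylene carbon of the nitrone to the methylene end of the alkene, and O9-C1 joins the negatively charged oxygen to the carbon with the two substituents. C3-N7 drops to a single bond, and C5-C1 drops to a single bond. The product is `C=CC[N:7]1[CH2:3][CH2:5][C@@:1](C)(OC)[O:9]1`, with N7 and O9 neutral and a new ring through N7, C3, C5, C1 and O9, in which C1 is a stereocentre bearing the methyl and the methoxy group.

In this class two molecules meet at the saddle point; its barriers here are measured from the separated molecules, at B3LYP-D3(BJ)/def2-SVP, on that level's own geometries and harmonic frequencies, each gas ideal at 1 atm, 298.15 K. The Gibbs free energy of activation is the electronic barrier plus the changes in zero-point energy and thermal enthalpy, plus the entropy term, which is minus the temperature times the change in entropy. A correction of +14.1 kcal/mol leads from this step's barrier of 7.9 kcal/mol in electronic energy to 22.0 kcal/mol in free energy. Two molecules become one unit at the saddle point, so free motion turns into vibration: the entropy term alone comes to +13.4 kcal/mol. Over 318 counted steps of the class: a median correction of +14.6 kcal/mol, +13.6 kcal/mol to +15.5 kcal/mol for four in five; this step's correction lies inside that range. To estimate a further step of this class, add 14.6 kcal/mol to its electronic barrier and expect to be within 1.0 kcal/mol, as for at least four in five counted steps. Tried on this step: 7.9 kcal/mol and 14.6 kcal/mol add up to 22.5 kcal/mol; the calculation gives 22.0 kcal/mol: 0.5 kcal/mol off, inside the margin.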